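`[H]/N=[C:2]([O:3]N)/[CH:6]=[CH:1]\O`

The ring to keep in view is the one the reacting atoms make at the saddle point, four atoms in all, C1, C6, C2 and O3, in the reaction `[H]/N=[C:2]([O:3]N)/[CH:6]=[CH:1]\O>>N=[C:2]=[CH:6][CH:1](O)[O:3]N`. A carbon-oxygen bond forms, a carbon-oxygen bond breaks, a carbon-carbon single bond becomes a double bond and a carbon-carbon double bond becomes a single bond: this pattern the step shares with the other members of its class, steps that start from one molecule, all from two public data sets, all recomputed at one level. The sorting looks at the changing bonds and at which of them share an atom, at nothing beyond in the molecule; the members hold up to 10 non-hydrogen atoms.

Now the molecule itself. The reactant is an open chain with a backbone of three carbons in a row: C2, C6, C1. C2 is an imine carbon, with a double bond to a nitrogen that bears one hydrogen, a single bond to C6 and a single bond to O3. O3 is the inner oxygen of an aminooxy group, and its other neighbour is an amino nitrogen with two hydrogens. C6 bears one hydrogen and has a double bond to C1. C1 bears one hydrogen and a hydroxyl group, which makes this end of the chain an enol. In the reactant, O3 and C1 are connected through C2 and C6, and the new bond links the two ends of that path. The aminooxy group changes carbons: C2-O3 breaks and C1-O3 forms in the same step. C1-C6 drops to a single bond and C2-C6 rises to a double bond. In the product, C1 bears the hydroxyl group and the aminooxy group on one carbon, beside its hydrogen and C6, and C2 stands between two double bonds, one to the nitrogen and one to C6, as the centre of a ketenimine unit.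

In this class one molecule passes through the saddle point; level, geometries and harmonic frequencies: B3LYP-D3(BJ)/def2-SVP; an ideal gas, 298.15 K, 1 atm; barriers count from the minimum at the reactant end of the path. A free energy of activation holds more than the electronic barrier: the changes in zero-point energy and thermal enthalpy, and the entropy change times minus the temperature. A correction of -3.1 kcal/mol leads from this step's barrier of 61.1 kcal/mol in electronic energy to 58.0 kcal/mol in free energy. -2.2 kcal/mol is the median correction over 284 of the class's steps, and -3.3 kcal/mol to -0.7 kcal/mol holds four in five of them; the step told here lies inside that range. The rule to carry over: electronic barrier less 2.2 kcal/mol gives the barrier in free energy, within 1.5 kcal/mol for at least four in five counted steps. The rule's answer for this step is 58.9 kcal/mol, the calculated barrier 58.0 kcal/mol; they part by 0.9 kcal/mol: inside the margin.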